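`[CH:2]#[N+:7][O-:8].CCN(C)[C:1]#[N:3]>>CCN(C)[c:1]1[o:8][n:7][cH:2][n:3]1`

`C[C:2]#[N+:7][O-:8].CCN(C)[C:1]#[N:3]>>CCN(C)[c:1]1[o:8][n:7][c:2](C)[n:3]1`

Each of the two reactions drawn here, read from left to right, is a 1,3-dipolar cycloaddition of a nitrile oxide to a cyano group.

Both reactions share one partner, a cyanamide: its cyano group, carbon C1 triple-bonded to nitrogen N3, stands on an amine nitrogen that carries an ethyl and a methyl group. Both also share the reacting chain of the nitrile oxide: carbon C2 is triple-bonded to nitrogen N7, which bears the positive formal charge, and N7 is singly bonded to oxygen O8, which bears the negative one. In each reaction two bonds form, C2-N3 and O8-C1, so the ends of the chain join the two ends of the cyano group. No bond breaks as drawn. C2-N7 and N3-C1, each drawn triple in its reactant, become bonds of the new ring. The one group that is changed sits on C2, an atom that gains a bond: the hydrogen member has a hydrogen atom there, the methyl member a methyl group. Each product is a neutral five-membered ring, running O8, N7, C2, N3, C1 and back to O8, with the ethylmethylamino group on C1. In the hydrogen member's product C2 still carries its hydrogen atom; in the methyl member's, its methyl group.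

The numbers compared are electronic energies in the gas phase; either member's barrier starts from the separated molecules; the geometries come from B3LYP-D3(BJ)/def2-SVP for both levels; at 1.0 kcal/mol or less a gap counts as too close to call.

For the hydrogen member the barrier at B3LYP-D3(BJ)/def2-SVP is 9.5 kcal/mol, for the methyl member it is 8.2 kcal/mol: the two lie 1.3 kcal/mol apart, and the methyl member has the lower barrier.

At ωB97M-V/def2-TZVP, the hydrogen member has a barrier of 13.9 kcal/mol and the methyl member one of 11.4 kcal/mol; the gap is 2.5 kcal/mol, and the lower barrier is the methyl member's.

With the change of level the hydrogen member's barrier moves by +4.4 kcal/mol and the methyl member's by +3.2 kcal/mol; the methyl member's barrier less the hydrogen member's makes a gap of -1.3 kcal/mol before the change and of -2.5 kcal/mol after, a move of 1.2 kcal/mol.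

With 60 pairs of 45 reactions of this class counted, 3.9 kcal/mol is the median size of a barrier's move and 0.3 kcal/mol that of a gap's; eight of ten gaps move by 0.6 kcal/mol or less; where the gap is called at B3LYP-D3(BJ)/def2-SVP, in 44 pairs, the order holds at ωB97M-V/def2-TZVP in 40, turns in none and is too close to call in 4; this pair is among those counted.

Turning to a further pair of the class, the gap at ωB97M-V/def2-TZVP is estimated as the gap at B3LYP-D3(BJ)/def2-SVP, plus or minus 0.6 kcal/mol in eight cases of ten; a single barrier is another matter: its median move, 3.9 kcal/mol, is at least twice the gap's, 0.3 kcal/mol; none of these numbers says how accurate either level is.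

Worked on this pair: a move of 1.2 kcal/mol, beyond the 0.6 kcal/mol that eight of ten keep; and the order stands: the lower barrier is the methyl member's at B3LYP-D3(BJ)/def2-SVP and at ωB97M-V/def2-TZVP.

How often such an estimate holds was counted on some computed cases of the class; for further cases it may hold less often.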